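How far has the new carbon-carbon bond come by the time we reach the saddle point? We write the step on the board: `CCO[C-:9]([C:2](C)=[CH2:7])[N+:4](C)=[CH2:3]>>CCO[C:9]1=[C:2](C)[CH2:7][CH2:3][N:4]1C`. The step drawn here, read from left to right, is a 1,5-electrocyclisation of a C-vinyl azomethine ylide.

We start on the left. C9 carries the formal negative charge and an ethoxy group, and it is joined to N4 and to C2. N4 carries the formal positive charge and a methyl group, and it has a double bond to the methylene end C3. C2 carries a methyl group and a double bond to the methylene end C7. On the right, the product holds a five-membered ring.

One bond forms: C3-C7. N4-C3 drops to a single bond, C2-C7 drops to a single bond, and C9-C2 rises to a double bond. So we have three questions for the board. How long is the new contact at the saddle point? How far have the drawn bonds moved? What happens to the charges on the two methylene ends?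

Bond orders are Wiberg bond orders in the IAO basis and charges are IAO charges, at B3LYP-D3(BJ)/def2-SVP. The optimised saddle point has C3-C7 at 2.51 Å at the transition state, on the way to C3-C7 at 1.54 Å at the product end of the path. In the calculation we find C3-C7 with a bond order of 0.41 at the transition state, and C3-C7 has made 27% of its change in bond order. Around the new contact, the structure shows C9-C2 with a bond order of 1.39, N4-C3 with a bond order of 1.28 and C2-C7 with a bond order of 1.46. For C3 we have a charge of -0.35 e on C3 at the reactant end of the path and a charge of -0.29 e on C3 at the transition state. For C7 the pair is a charge of -0.37 e on C7 at the reactant end of the path and a charge of -0.35 e on C7 at the transition state. The saddle point is early, and the path runs in one stage.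

How high is the climb to this point? Unless the sentence names something else, read every energy as free energy (harmonic, 1 atm) at ωB97M-V/def2-TZVP on geometries from B3LYP-D3(BJ)/def2-SVP in the gas phase and every barrier as measured from the minimum at the reactant end of the path. The calculation gives a barrier of 4.2 kcal/mol in free energy (harmonic, 1 atm) above the minimum at the reactant end of the path at ωB97M-V/def2-TZVP//B3LYP-D3(BJ)/def2-SVP in the gas phase. What does a continuum of the polar medium do to this climb? The barrier, counted from the reactant at its lowest located minimum, moves by 0.8 kcal/mol on the way from the gas phase into the SMD (solvation model based on density) continuum model of acetonitrile, at B3LYP-D3(BJ)/def2-SVP, in electronic energy: the two values count as about the same. And where does the step end? We arrive at a reaction energy that comes to -51.0 kcal/mol in free energy (harmonic, 1 atm) between the minima at the two ends of the path at ωB97M-V/def2-TZVP//B3LYP-D3(BJ)/def2-SVP in the gas phase.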